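The bonds to be made and broken can be read from the reaction as drawn, `[H]/N=[C:3](/C)[CH2:6][CH:9](O)[N:5](C)C>>O[CH:9]=[CH2:6].[H]/N=[C:3](/C)[N:5](C)C`: N5-C3 forms, while C6-C3 and C9-N5 break. C9-C6 rises to a double bond. On the left, C3 carries the imine nitrogen and a methyl group, C6 is the methylene link between C3 and C9, and C9 bears a hydroxyl group and the dimethylamino nitrogen N5. On the right, N5 stands on C3, which gives an amidine, and C6 and C9 with the hydroxyl group make up an enol.

The structures of the saddle point and of the minima on both sides were optimised at B3LYP-D3(BJ)/def2-SVP in the gas phase. At that saddle point the reacting atoms form a ring of four atoms. Each further level, B3LYP/def2-SVP, M06-2X/def2-TZVP and ωB97M-V/def2-TZVP, is a single point on those structures. How high does the saddle point lie above the reactant end of the path? How far does that number differ from level to level? And what separates the minima at the two ends?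

Barriers are counted from the minimum at the reactant end of the path; unless something else is named they are given in electronic energy, in the gas phase, at B3LYP-D3(BJ)/def2-SVP.

The shifts come before the barriers themselves. At B3LYP-D3(BJ)/def2-SVP, in electronic energy, the D3(BJ) dispersion term lowers the barrier, counted from the minimum at the reactant end of the path, by 3.0 kcal/mol. The name M06-2X/def2-TZVP brings a new functional and a new basis set. Set against B3LYP-D3(BJ)/def2-SVP, M06-2X/def2-TZVP//B3LYP-D3(BJ)/def2-SVP moves the barrier, counted from the minimum at the reactant end of the path, by 0.5 kcal/mol, which counts as about the same, both in electronic energy in the gas phase. Then comes ωB97M-V/def2-TZVP, with that same basis set. Set against B3LYP-D3(BJ)/def2-SVP, ωB97M-V/def2-TZVP//B3LYP-D3(BJ)/def2-SVP raises the barrier, counted from the minimum at the reactant end of the path, by 1.5 kcal/mol, both in electronic energy in the gas phase.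

The barriers themselves can now be set out in the same order of levels, with the geometry's own level at the head. In the calculation, keeping the structures of the saddle point and of the minima on both sides as B3LYP-D3(BJ)/def2-SVP gave them, the barrier in electronic energy above the minimum at the reactant end of the path in the gas phase is 69.9 kcal/mol at B3LYP-D3(BJ)/def2-SVP, 72.8 kcal/mol at B3LYP/def2-SVP, 70.3 kcal/mol at M06-2X/def2-TZVP and 71.4 kcal/mol at ωB97M-V/def2-TZVP.

Now the two ends of the path, level by level in the same order. The step carries a reaction energy of 12.0 kcal/mol in electronic energy between the minima at the two ends of the path at B3LYP-D3(BJ)/def2-SVP in the gas phase. Next in the series stands a reaction energy of 11.2 kcal/mol in electronic energy between the minima at the two ends of the path at B3LYP/def2-SVP//B3LYP-D3(BJ)/def2-SVP in the gas phase. The third entry is a reaction energy of 13.4 kcal/mol in electronic energy between the minima at the two ends of the path at M06-2X/def2-TZVP//B3LYP-D3(BJ)/def2-SVP in the gas phase, and the series closes with a reaction energy of 14.4 kcal/mol in electronic energy between the minima at the two ends of the path at ωB97M-V/def2-TZVP//B3LYP-D3(BJ)/def2-SVP in the gas phase.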